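What can be trusted before any energy appears? Only the drawing: `O=[C:8]=[C:4](c1ncco1)c1ncco1.CO[C:9]#[CH:6]>>CO[C:9]1=[CH:6][C:4](c2ncco2)(c2ncco2)[C:8]1=O`. Start with the reacting atoms. C4 carries two identical five-membered rings, each joined through the carbon that lies between its ring oxygen and its ring nitrogen. Next to C4 stands C8, which carries a doubly bonded oxygen. On the other partner, C9 bears a methoxy group and C6 bears one hydrogen. Which bonds have to change? Two bonds form, C4-C6 and C8-C9, and the product as drawn holds a four-membered ring of C4, C6, C9 and C8. C4-C8 drops to a single bond, and C9-C6 is drawn triple on the left and double on the right. As drawn, from left to right, this step is a [2+2] cycloaddition of a ketene with an alkyne to a cyclobutenone.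

The drawing leaves two things open. How high does the saddle point lie above the two separated molecules? And how much does that figure depend on the level used? The saddle point and the minima on both sides were optimised at B3LYP-D3(BJ)/def2-SVP; every other level here is a single point on those geometries. Here the level is B3LYP-D3(BJ)/def2-SVP in the gas phase, energies are told in electronic energy and a barrier is measured from the separated molecules, save where something else is named.

What does the geometry's own level say? The calculation finds a barrier that comes to 13.1 kcal/mol in electronic energy above the separated molecules at B3LYP-D3(BJ)/def2-SVP in the gas phase. For the balance of the whole step, it has a reaction energy of -49.1 kcal/mol in electronic energy between the separate, relaxed molecules of the two sides at B3LYP-D3(BJ)/def2-SVP in the gas phase.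

Can one level be left to speak alone? A sceptic next keeps the functional and changes only the basis set. On those geometries, this change yields a barrier that comes to 17.0 kcal/mol in electronic energy above the separated molecules at B3LYP-D3(BJ)/def2-TZVP//B3LYP-D3(BJ)/def2-SVP in the gas phase. Beside it stands a reaction energy of -42.9 kcal/mol in electronic energy between the separate, relaxed molecules of the two sides at B3LYP-D3(BJ)/def2-TZVP//B3LYP-D3(BJ)/def2-SVP in the gas phase. Set against B3LYP-D3(BJ)/def2-SVP, B3LYP-D3(BJ)/def2-TZVP//B3LYP-D3(BJ)/def2-SVP raises the barrier, counted from the separated molecules, by 3.9 kcal/mol; both barriers are in electronic energy in the gas phase.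

What comes out when functional and basis set are both exchanged? On the same geometries, the next level brings a barrier that comes to 18.5 kcal/mol in electronic energy above the separated molecules at M06-2X/6-31G(d)//B3LYP-D3(BJ)/def2-SVP in the gas phase. The step as a whole is assigned a reaction energy of -51.4 kcal/mol in electronic energy between the separate, relaxed molecules of the two sides at M06-2X/6-31G(d)//B3LYP-D3(BJ)/def2-SVP in the gas phase. Set against B3LYP-D3(BJ)/def2-SVP, M06-2X/6-31G(d)//B3LYP-D3(BJ)/def2-SVP raises the barrier, counted from the separated molecules, by 5.4 kcal/mol; both barriers are in electronic energy in the gas phase.

One further functional remains to be tried, with a basis set already met. What does it report for the same saddle point? On those geometries, it delivers a barrier that comes to 21.8 kcal/mol in electronic energy above the separated molecules at ωB97M-V/def2-TZVP//B3LYP-D3(BJ)/def2-SVP in the gas phase. For the step as a whole, it reports a reaction energy of -48.9 kcal/mol in electronic energy between the separate, relaxed molecules of the two sides at ωB97M-V/def2-TZVP//B3LYP-D3(BJ)/def2-SVP in the gas phase. Set against B3LYP-D3(BJ)/def2-SVP, ωB97M-V/def2-TZVP//B3LYP-D3(BJ)/def2-SVP raises the barrier, counted from the separated molecules, by 8.7 kcal/mol; both barriers are in electronic energy in the gas phase.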